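The groups at the reacting atoms can be read straight off the drawing, `COC(=O)C[N+:9](=[CH2:8])[O-:2].O=C1OC[CH:7]=[CH:5]1>>COC(=O)C[N:9]1[CH2:8][C@H:5]2C(=O)OC[C@H:7]2[O:2]1`. In the left-hand molecule, C8 is a bare methylene end with two hydrogens and nothing else on it, doubly bonded to N9. N9 carries the formal positive charge, and O2, bonded to it, carries the formal negative one. The third substituent on N9 is a methylene bearing a methyl ester, so the ester group stands one carbon away from N9. The right-hand molecule is a five-membered unsaturated lactone. Its carbon-carbon double bond runs between C5 and C7, and each of these carbons has one hydrogen. C5 is bonded directly to the lactone carbonyl carbon. C7 is bonded to the ring methylene, and that methylene is bonded to the ring oxygen. The two alkene carbons therefore have different neighbours.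

As drawn, from left to right, this step is a 1,3-dipolar cycloaddition of a nitrone to an alkene.

Two bonds form in this step. C8-C5 forms, joining the methylene end of the left-hand molecule to the alkene carbon beside the carbonyl. O2-C7 forms, joining the oxygen to the alkene carbon on the side of the ring methylene. C8-N9 drops to a single bond, and C5-C7 drops to a single bond. At the transition state the reacting atoms form a ring of five atoms, and the shape is exo. The formal charges on N9 and O2 are gone in the drawn product. That product has two five-membered rings sharing one carbon-carbon bond. One ring is the lactone, with its carbonyl and ring oxygen in place. The other holds N9, C8, C5, C7 and O2. C5 and C7 each keep one hydrogen and are drawn as stereocentres with a defined configuration. The side chain with the methyl ester stays on N9, and neither the ester nor the lactone carbonyl takes part in any bond change as drawn. How far have C8-C5 and O2-C7 come at the saddle point, and where does this step stand among its like?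

Counted from the complex of the two partners, the energies are electronic, at B3LYP-D3(BJ)/def2-SVP in the gas phase; how far a bond has come is measured by the share made of its change in Wiberg bond order from end to end of the path. 12.2 kcal/mol is the barrier, -22.1 kcal/mol the reaction energy. The saddle point has C8-C5 at 2.19 Å (bond order 0.37) and O2-C7 at 2.03 Å (bond order 0.39). At the saddle point the two forming bonds have come 38% of their way on the mean; its class, 415 steps computed alike, has a median of 39%, with eight of ten from 30% to 42%: this step lies inside that span. Of these steps the half with a reaction energy of -20.9 kcal/mol or under has its saddle points at a median of 37%, the other half at 41%: in this class the bonds have come less far at the saddle points of the more downhill steps; this step is of the more downhill half. Three classes, computed alike and ordered by their median reaction energies, each with that median and, behind it, the median of how far the bonds have come at its saddle points: 57 steps of the kind a 1,3-dipolar cycloaddition of an azomethine imine to an alkyne: -58.7 kcal/mol, 24%; this step's own class, 415 steps: -20.9 kcal/mol, 39%; 408 steps of the kind a cheletropic loss of sulfur dioxide from a 3-sulfolene to a diene: +1.1 kcal/mol, 54%. In this step's class the bonds have come within 9 points of the class's median in eight of ten or more of the steps: so much to allow for on a next step of the class; less far the more downhill that next step is. At the more reliable ωB97M-V/def2-TZVP the median reaction energy for the cheletropic loss of sulfur dioxide from a 3-sulfolene to a diene would be about +14 kcal/mol in place of +1.1 kcal/mol.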